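`C[C:3]1=[C:2](C=O)[CH2:1][S:6](=O)(=O)[CH2:5]1`

Start at the reactant end of the path and take nothing on trust. The reactant is a five-membered ring. Its ring atoms are C1, C2, C3, C5 and S6. S6 is bonded to C1 and to C5 and carries two oxygens. C1 and C5 are methylene carbons. C2 and C3 share the ring's double bond; C2 bears the aldehyde group and C3 the methyl group. The reaction as drawn is `C[C:3]1=[C:2](C=O)[CH2:1][S:6](=O)(=O)[CH2:5]1>>C[C:3]([C:2](C=O)=[CH2:1])=[CH2:5].O=[S:6]=O`. As drawn, from left to right, this step is a cheletropic loss of sulfur dioxide from a 3-sulfolene to a diene.

Two bonds break as drawn: C1-S6 and C5-S6. Each of them ends at S6, one on either ring methylene. S6 leaves with its two oxygens as sulfur dioxide, `O=S=O`, and has oxygen neighbours alone there. On the carbon side, C1-C2 rises to a double bond, C3-C5 rises to a double bond, and C2-C3 drops to a single bond. The diene `[CH2:5]=[C:3](C)[C:2](=[CH2:1])C=O` has the aldehyde group on C2 and the methyl group on C3.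

So far this is only a drawing. Energies have to come from the calculation. Barriers are counted from the minimum at the reactant end of the path; unless something else is named they are given in electronic energy, in the gas phase, at B3LYP-D3(BJ)/def2-SVP. Bond orders are Wiberg bond orders in the IAO basis and charges are IAO charges.

What lengths and bond orders do C1-S6 and C5-S6 have at the opening point of the stretch? 2% into the stretch of the path in which the bonds change, the electronic energy at B3LYP-D3(BJ)/def2-SVP in the gas phase stands at 4.7 kcal/mol above the minimum at the reactant end of the path; C1-S6 is 1.87 Å long (bond order 0.71), C5-S6 is 1.88 Å long (0.70).

The atoms to watch stay C1, C5 and S6. Where along the stretch does the transition state lie? The transition state comes at 53% of the stretch of the path in which the bonds change. And how far have the bond changes come there, by a measure of their own? Judged by how far the bond changes have come at the transition state, 58% on average (under 40% early, over 60% late), the transition state is central; the per cent of the stretch says where it lies on the way, which is another measure.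

How high does that saddle point stand? The calculation gives a barrier in electronic energy above the minimum at the reactant end of the path at B3LYP-D3(BJ)/def2-SVP in the gas phase that comes to 20.3 kcal/mol. Beside it stands a barrier in electronic energy above the minimum at the reactant end of the path at ωB97M-V/def2-TZVP//B3LYP-D3(BJ)/def2-SVP in the gas phase that comes to 33.6 kcal/mol. The path runs in one stage.

Now back to S6. What do C1-S6 and C5-S6 measure near the close of the stretch, and what bond order remains in each? 97% into the stretch of the path in which the bonds change, the electronic energy at B3LYP-D3(BJ)/def2-SVP in the gas phase stands at 11.7 kcal/mol above the minimum at the reactant end of the path; C1-S6 is 2.77 Å long (bond order 0.07), C5-S6 is 2.77 Å long (0.08).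

At 97% of that stretch the path is not yet at its end: the energy there lies 11.0 kcal/mol above the minimum at the product end of the path. For the whole step there is a reaction energy of 0.7 kcal/mol in electronic energy between the minima at the two ends of the path at B3LYP-D3(BJ)/def2-SVP in the gas phase. For steps of this kind the more reliable ωB97M-V/def2-TZVP puts the reaction energy about 13 kcal/mol higher than B3LYP-D3(BJ)/def2-SVP does, which would make it about +14 kcal/mol for this step.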